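The azide `C=CC[N:9]=[N+:2]=[N-:4]` carries its allyl group on N9, at one end of the nitrogen chain; N2 stands in the middle and N4 at the free end. The alkyne `Clc1cccc([C:7]#[CH:3])c1` bears a chlorophenyl ring on C7, with the chlorine meta to the triple bond, while C3 carries a hydrogen as its one substituent.

What must happen to these two molecules? Each end of the azide chain takes one alkyne carbon, two new bonds form, and a ring of five atoms closes. Both routes start from the same two molecules and end in rings built from the same atoms, N9, N2, N4, C3 and C7. In each product ring N2 and N4 stand side by side and carry no substituent.

Which end goes to which carbon? There are two answers. The substituted carbon at terminal nitrogen path is `C=CC[N:9]=[N+:2]=[N-:4].Clc1cccc([C:7]#[CH:3])c1>>C=CC[n:9]1[n:2][n:4][c:7](-c2cccc(Cl)c2)[cH:3]1`. In it N9-C3 and N4-C7 form, and the product is `C=CC[n:9]1[cH:3][c:7](-c2cccc(Cl)c2)[n:4][n:2]1`; in that ring C3 sits between N9 and C7, and the chlorophenyl ring on C7 stands next to N4. The substituted carbon at substituted nitrogen path is `C=CC[N:9]=[N+:2]=[N-:4].Clc1cccc([C:7]#[CH:3])c1>>C=CC[n:9]1[n:2][n:4][cH:3][c:7]1-c1cccc(Cl)c1`. In it N9-C7 and N4-C3 form, and the product is `C=CC[n:9]1[n:2][n:4][cH:3][c:7]1-c1cccc(Cl)c1`; here the allyl group on N9 and the chlorophenyl ring on C7 stand on neighbouring ring atoms.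

Which pairing would have the lower barrier, judging by the structures alone? The forecaster mistook N4 for the nucleophilic end of the azide and N9 for the electrophilic end, when in an azide the substituted nitrogen is the nucleophilic end and the terminal nitrogen the electrophilic one. It thought that the conjugating aryl group on C7 would favour C7 joining N4. It reasoned that the polarization it had assumed for the azide would favour the same pairing. The forecaster expected that neighbouring allyl and chlorophenyl groups would carry a cost at the transition state, and that this cost would count against the path joining C7 to N9. The forecaster expected that the substituted carbon at terminal nitrogen path would have the lower barrier.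

What follows is electronic energy at ωB97M-V/def2-TZVP on geometries from B3LYP-D3(BJ)/def2-SVP in the gas phase, with each barrier counted from the separated molecules, wherever nothing else is named. The blind forecast that the substituted carbon at terminal nitrogen path would have the lower barrier does not hold: the barrier in electronic energy above the separated molecules at ωB97M-V/def2-TZVP//B3LYP-D3(BJ)/def2-SVP in the gas phase on the substituted carbon at terminal nitrogen path, 19.8 kcal/mol, and that on the substituted carbon at substituted nitrogen path, 18.9 kcal/mol, are about the same.

How far have the new bonds come when the paths reach their saddle points? Start with the path that joins N9 to C3. N4-C7 at the transition state of the substituted carbon at terminal nitrogen path, 2.27 Å, is longer than N9-C3, 2.14 Å. The bond orders are of Wiberg's kind, in the IAO basis, at B3LYP-D3(BJ)/def2-SVP. N9-C3 has covered 23% of the way to its product bond order at the transition state of the substituted carbon at terminal nitrogen path, and N4-C7 has covered 20% of the way to its product bond order. N9-C3 and N4-C7 are about equally far along at the transition state of the substituted carbon at terminal nitrogen path.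

Now the path that joins N9 to C7. N9-C7 at the transition state of the substituted carbon at substituted nitrogen path, 2.25 Å, is longer than N4-C3, 2.11 Å. N9-C7 has covered 19% of the way to its product bond order at the transition state of the substituted carbon at substituted nitrogen path, and N4-C3 has covered 24% of the way to its product bond order.

Where do the two transition states stand between the starting molecules and the products? The transition state is early in both paths.

How far apart do the two barriers lie? The barrier in electronic energy above the separated molecules at ωB97M-V/def2-TZVP//B3LYP-D3(BJ)/def2-SVP in the gas phase of the substituted carbon at substituted nitrogen path and that of the substituted carbon at terminal nitrogen path lie 0.9 kcal/mol apart, which counts as about the same. The substituted carbon at substituted nitrogen path and the substituted carbon at terminal nitrogen path lie too close to name a winner.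

What of the two rings at the end of each path, set against the separate starting molecules? The reaction energy in electronic energy between the separate, relaxed molecules of the two sides at ωB97M-V/def2-TZVP//B3LYP-D3(BJ)/def2-SVP in the gas phase on the substituted carbon at terminal nitrogen path, -76.3 kcal/mol, is lower than that on the substituted carbon at substituted nitrogen path, -75.1 kcal/mol.

One further pair of barriers remains, from the method that supplied the geometries. The barrier in electronic energy above the separated molecules at B3LYP-D3(BJ)/def2-SVP in the gas phase on the substituted carbon at substituted nitrogen path, 11.9 kcal/mol, is lower than that on the substituted carbon at terminal nitrogen path, 14.0 kcal/mol.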